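`[CH2:8]=[N+:6]=[N-:9].C/[CH:4]=[CH:5]/[N+](=O)[O-]`

Two bonds have to be made: C8-C5 forms and N9-C4 forms. I start there and read the rest off the drawings.

One partner is `[CH2:8]=[N+:6]=[N-:9]`. It is a chain of three heavy atoms. C8 is the methylene end, N6 sits in the middle with the formal positive charge, N9 is the terminal nitrogen with the formal negative charge. The other partner is `C/[CH:4]=[CH:5]/[N+](=O)[O-]`. C4 carries the methyl group. C5 carries the nitro group. The two carbons share a double bond.

The product is `C[C@@H:4]1[N:9]=[N:6][CH2:8][C@H:5]1[N+](=O)[O-]`. I trace its ring: C4, N9, N6, C8, C5, and back to C4. Five atoms. The methylene end has gone to the carbon with the nitro group, and the terminal nitrogen has gone to the carbon with the methyl group.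

Now the old bonds. C5-C4 drops to a single bond in the product as drawn. C8-N6 drops to a single bond as well. N6 and N9 are drawn with a double bond on both sides, and I leave that one alone. No bond is broken outright. The reacting atoms form a ring of five atoms at the transition state.

My questions. Where do the atoms stand at the reactant end of the path? How high is the top? Where along the path does it lie? Which of the two new bonds has come further there? Does the path go through in one piece or in several? Where do the atoms stand at the product end?

I need conventions before I touch any number. For the bonds, by bond order is meant the Wiberg bond order in the IAO basis. For the energies, energies are given in electronic energy at B3LYP-D3(BJ)/def2-SVP in the gas phase, unless something else is named, and a barrier is counted from the complex of the two partners.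

I go to the reactant end and look at the two gaps, methylene carbon to nitro-bearing carbon and terminal nitrogen to methyl-bearing carbon. 1% into the stretch of the path in which the bonds change, the electronic energy at B3LYP-D3(BJ)/def2-SVP in the gas phase stands at 5.7 kcal/mol above the complex of the two partners; C8-C5 is 2.74 Å long (bond order 0.05), N9-C4 is 2.58 Å long (0.07).

Next I want the top of the path. The climb is a barrier in electronic energy above the complex of the two partners at B3LYP-D3(BJ)/def2-SVP in the gas phase that comes to 16.0 kcal/mol. On the same geometries, the second method yields a barrier in electronic energy above the complex of the two partners at ωB97M-V/def2-TZVP//B3LYP-D3(BJ)/def2-SVP in the gas phase that comes to 17.5 kcal/mol.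

Where is that top? In the calculation, the transition state comes at 43% of the stretch of the path in which the bonds change. I look at the same two gaps there. 43% into the stretch of the path in which the bonds change, the electronic energy at B3LYP-D3(BJ)/def2-SVP in the gas phase stands at 16.0 kcal/mol above the complex of the two partners; C8-C5 is 2.24 Å long (bond order 0.34), N9-C4 is 2.17 Å long (0.34). As a verdict on position, judged by how far the bond changes have come, the transition state is early.

Now the two new bonds against each other. N9-C4 and C8-C5 are about equally far along at the transition state. I also ask where each one reaches its midpoint. C8-C5 is half changed at 53% of the stretch of the path in which the bonds change, and N9-C4 is half changed at 54% of that stretch.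

What about the shape of the whole route? By the computed profile, the path has a single stage.

That leaves the product end. I look once more at the two contacts that close the ring, and at the energy beside them. 99% into the stretch of the path in which the bonds change, the electronic energy at B3LYP-D3(BJ)/def2-SVP in the gas phase stands at 21.7 kcal/mol below the complex of the two partners; C8-C5 is 1.59 Å long (bond order 0.94), N9-C4 is 1.62 Å long (0.90).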